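`c1coc(/[CH:12]=[CH:5]/[CH:11]=[CH2:13])c1.CNC(=O)[CH:10]=[CH2:1]`
`C=C/C=C/[c:3]1o[cH:2][cH:7][cH:9]1.CNC(=O)[CH:10]=[CH2:1]`

What has to be known before any energy is what can react at all. Two molecules start every path: `C=C/C=C/c1ccco1` and `[CH2:1]=[CH:10]C(=O)NC`. The amide offers one double bond, C10-C1, with the methylcarbamoyl group on C10. The other molecule offers two four-carbon units: the open chain C12, C5, C11, C13 and the ring carbons C3, C9, C7, C2. Each unit can meet C10-C1 in two pairings, and that gives the fork.

Path 4, `c1coc(/[CH:12]=[CH:5]/[CH:11]=[CH2:13])c1.CNC(=O)[CH:10]=[CH2:1]>>CNC(=O)[C@@H:10]1[CH2:13][CH:11]=[CH:5][C@@H:12](c2ccco2)[CH2:1]1`, closes C13-C10 and C12-C1, as does path 3. Path 6, `C=C/C=C/[c:3]1o[cH:2][cH:7][cH:9]1.CNC(=O)[CH:10]=[CH2:1]>>C=C/C=C/[C@@:3]12O[C@@H:2]([CH:7]=[CH:9]1)[C@H:10](C(=O)NC)[CH2:1]2`, closes C3-C1 and C2-C10, as does path 5. Path 7, `C=C/C=C/[c:3]1o[cH:2][cH:7][cH:9]1.CNC(=O)[CH:10]=[CH2:1]>>C=C/C=C/[C@@:3]12O[C@@H:2]([CH:7]=[CH:9]1)[CH2:1][C@H:10]2C(=O)NC`, closes C3-C10 and C2-C1, as does path 8. Path 2, `c1coc(/[CH:12]=[CH:5]/[CH:11]=[CH2:13])c1.CNC(=O)[CH:10]=[CH2:1]>>CNC(=O)[C@H:10]1[C@H:12](c2ccco2)[CH:5]=[CH:11][CH2:13][CH2:1]1`, closes C13-C1 and C12-C10, as does path 1. Each pair is told apart by name: paths 1, 3, 5 and 7 go endo, paths 2, 4, 6 and 8 exo. On the chain paths C11-C5 rises to a double bond while C12-C5 and C11-C13 drop to single bonds, on the ring paths C9-C7 rises to a double bond while C3-C9 and C2-C7 drop to single bonds, and on all eight C10-C1 drops to a single bond. Every transition state has a ring of six reacting atoms.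

Three things remain open. Do the two new bonds of a path keep pace? What barrier belongs to each path? Does the energy of the product go along with that barrier?

Pace has to be settled bond by bond. Bond orders are Wiberg bond orders in the IAO basis, at B3LYP-D3(BJ)/def2-SVP. Take the chain first: the optimised structure has 2.25 Å for C13-C10 and 2.19 Å for C12-C1 at the transition state of path 4, and C12-C1 and C13-C10 are about equally far along at the transition state of path 4. On the ring the same question meets 2.05 Å for C3-C1 and 2.09 Å for C2-C10 at the transition state of path 6, and at the transition state of path 6, C3-C1 and C2-C10 are about equally far along. The other ring pairing shows 2.46 Å for C3-C10 and 1.87 Å for C2-C1 at the transition state of path 7, and C2-C1 is further along than C3-C10 at the transition state of path 7. Back on the chain the optimised structure has 2.06 Å for C13-C1 and 2.51 Å for C12-C10 at the transition state of path 1, and C13-C1 is further along than C12-C10 at the transition state of path 1. The ring again gives 2.03 Å for C3-C1 and 2.12 Å for C2-C10 at the transition state of path 5. There C3-C1 has covered 52% of the way to its product bond order, and C2-C10 has covered 47% of the way to its product bond order. A further ring structure has 2.59 Å for C3-C10 and 1.84 Å for C2-C1 at the transition state of path 8, and C2-C1 is further along than C3-C10 at the transition state of path 8. The chain returns with 2.24 Å for C13-C10 and 2.21 Å for C12-C1 at the transition state of path 3, and C12-C1 and C13-C10 are about equally far along at the transition state of path 3. Then comes 2.03 Å for C13-C1 and 2.56 Å for C12-C10 at the transition state of path 2, and at the transition state of path 2, C13-C1 is further along than C12-C10.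

The next unknown is the energy of each transition state. What follows is electronic energy at ωB97M-V/def2-TZVP on geometries from B3LYP-D3(BJ)/def2-SVP in the gas phase, with each barrier counted from the separated molecules, wherever nothing else is named. For the chain the calculation has a barrier of 17.7 kcal/mol in electronic energy above the separated molecules at ωB97M-V/def2-TZVP//B3LYP-D3(BJ)/def2-SVP in the gas phase on path 4. The ring shows a barrier of 21.3 kcal/mol in electronic energy above the separated molecules at ωB97M-V/def2-TZVP//B3LYP-D3(BJ)/def2-SVP in the gas phase on path 6. Next stands a barrier of 17.7 kcal/mol in electronic energy above the separated molecules at ωB97M-V/def2-TZVP//B3LYP-D3(BJ)/def2-SVP in the gas phase on path 7. The chain again comes to a barrier of 15.2 kcal/mol in electronic energy above the separated molecules at ωB97M-V/def2-TZVP//B3LYP-D3(BJ)/def2-SVP in the gas phase on path 1. On the ring there is a barrier of 20.5 kcal/mol in electronic energy above the separated molecules at ωB97M-V/def2-TZVP//B3LYP-D3(BJ)/def2-SVP in the gas phase on path 5. Then comes a barrier of 18.4 kcal/mol in electronic energy above the separated molecules at ωB97M-V/def2-TZVP//B3LYP-D3(BJ)/def2-SVP in the gas phase on path 8. The chain brings a barrier of 19.0 kcal/mol in electronic energy above the separated molecules at ωB97M-V/def2-TZVP//B3LYP-D3(BJ)/def2-SVP in the gas phase on path 3. Beside it stands a barrier of 14.9 kcal/mol in electronic energy above the separated molecules at ωB97M-V/def2-TZVP//B3LYP-D3(BJ)/def2-SVP in the gas phase on path 2.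

Which barriers mark the limits of the series? The lowest barriers in electronic energy above the separated molecules at ωB97M-V/def2-TZVP//B3LYP-D3(BJ)/def2-SVP in the gas phase in the series are about the same: 14.9 kcal/mol on path 2 and 15.2 kcal/mol on path 1. The highest barriers in electronic energy above the separated molecules at ωB97M-V/def2-TZVP//B3LYP-D3(BJ)/def2-SVP in the gas phase in the series are about the same: 21.3 kcal/mol on path 6 and 20.5 kcal/mol on path 5. Between them lies a range of 6.4 kcal/mol between the lowest and the highest value of the barrier in electronic energy above the separated molecules at ωB97M-V/def2-TZVP//B3LYP-D3(BJ)/def2-SVP in the gas phase in the series. Can the two chain paths with the same new bonds be told apart? The barrier in electronic energy above the separated molecules at ωB97M-V/def2-TZVP//B3LYP-D3(BJ)/def2-SVP in the gas phase of path 1 and that of path 2 lie 0.3 kcal/mol apart, which counts as about the same, and path 2 and path 1 lie too close to name a winner. Does any ring path stand level with a chain path? The barrier in electronic energy above the separated molecules at ωB97M-V/def2-TZVP//B3LYP-D3(BJ)/def2-SVP in the gas phase on path 7, 17.7 kcal/mol, and that on path 4, 17.7 kcal/mol, are about the same.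

Where on its way does each transition state lie? For the chain, the transition state of path 4 is early, and the transition state of path 1 is early. Likewise the transition state of path 3 is early, and the transition state of path 2 is early. For the ring, the transition state of path 6 is central, and the transition state of path 7 is central. Likewise the transition state of path 5 is central, and the transition state of path 8 is central.

One open question is left, and it concerns the products. In rising order of the reaction energy in electronic energy between the separate, relaxed molecules of the two sides at ωB97M-V/def2-TZVP//B3LYP-D3(BJ)/def2-SVP in the gas phase: path 2, -43.9 kcal/mol, and path 4, -43.7 kcal/mol, about the same; path 1, -42.6 kcal/mol, and path 3, -42.2 kcal/mol, about the same; path 8, -12.9 kcal/mol, and path 6, -12.4 kcal/mol, about the same; path 7, -11.3 kcal/mol; path 5, -10.0 kcal/mol. Does the reaction energy go along with the barrier here?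

Among the eight paths, in sixteen of the nineteen pairs that differ in both, the lower barrier in electronic energy above the separated molecules at ωB97M-V/def2-TZVP//B3LYP-D3(BJ)/def2-SVP in the gas phase goes with the lower reaction energy between the separate, relaxed molecules of the two sides, in the other three with the higher; in three further pairs the barrier differs though the reaction energy does not.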